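`[H]/N=[C:4](/C)[C@H:5](C)[CH2:1][OH:2]`

The bonds to be made and broken, C4-O2, C5-C4 and C1-O2, stand between labelled atoms in `[H]/N=[C:4](/C)[C@H:5](C)[CH2:1][OH:2]>>C[CH:5]=[CH2:1].[H]/N=[C:4](/C)[OH:2]`. The steps of one class all share one pattern of changing bonds between the same elements; in this step a carbon-oxygen bond forms, a carbon-carbon bond breaks, a carbon-oxygen bond breaks and a carbon-carbon single bond becomes a double bond; the members are steps that start from one molecule, taken from two public data sets and computed anew. The class takes in which changing bonds share an atom and leaves out all else in a structure; in size the members go up to 10 non-hydrogen atoms. The reactant `[H]/N=[C:4](/C)[C@H:5](C)[CH2:1][OH:2]` is an open-chain molecule that holds an imine and a primary alcohol. C4 is the imine carbon: it bears a methyl group, a double bond to a nitrogen that carries one hydrogen, and a single bond to C5. C5 is a stereocentre with a hydrogen and a methyl group, and it links C4 to C1. C1 is a methylene carbon, and O2 on it is the oxygen of a hydroxyl group. Along the chain, O2 is bonded to C1, C1 to C5 and C5 to C4, while O2 and C4 are the two unbonded ends. In the same step, C4-O2 forms, C5-C4 and C1-O2 break, and C5-C1 rises to a double bond. At the saddle point the reacting atoms form a ring of four atoms. One molecule gives two: propene `[CH2:1]=[CH:5]C`, with its new double bond between C5 and C1, and the hydroxy imine `[H]/N=[C:4](/C)[OH:2]`, in which C4 bears O2 in place of C5. Geometries from B3LYP-D3(BJ)/def2-SVP; on them electronic energies in the gas phase, barriers from the minimum at the reactant end of the path. At B3LYP/def2-SVP this step's barrier is 77.7 kcal/mol, at B3LYP-D3(BJ)/def2-SVP 77.4 kcal/mol: a move by -0.3 kcal/mol. The 343 steps of its class computed alike show -0.1 kcal/mol in the median for that change, eight of ten between -0.8 kcal/mol and +0.4 kcal/mol: this step lies inside that span. In the median the class hardly moves, by -0.1 kcal/mol: what matters is the allowance; what carries over to a next step computed alike is the barrier at B3LYP/def2-SVP plus the class's median, with an allowance of 0.7 kcal/mol, as an estimate of the barrier at B3LYP-D3(BJ)/def2-SVP: of the steps counted, eight of ten or more bear that out. Taken as it is, this step's barrier at B3LYP/def2-SVP misses the one at B3LYP-D3(BJ)/def2-SVP by 0.3 kcal/mol; once the median is added the distance is 0.2 kcal/mol (the sum: 77.6 kcal/mol): within the allowance. The 343 steps counted include this step.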